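`C/[CH:8]=[CH:3]/[CH2:1][O:4]/[CH:5]=[CH:2]\c1ccoc1`

Two bonds carry this rearrangement: C2-C8 forms and O4-C1 breaks. The starting material is `C/[CH:8]=[CH:3]/[CH2:1][O:4]/[CH:5]=[CH:2]\c1ccoc1`, an allyl vinyl ether with a furan ring on C2 and a methyl group on C8. The chain runs C8, C3, C1, O4, C5, C2, so joining the two ends while the middle bond is cut turns the ether into the aldehyde `C[C@@H:8]([CH:3]=[CH2:1])[C@H:2](c1ccoc1)[CH:5]=[O:4]`.

The other four bonds of the chain change their order in the same step. C5-O4 rises to a double bond and becomes the aldehyde carbonyl. C1-C3 rises to a double bond and becomes the terminal vinyl group. C2-C5 drops to a single bond, and C3-C8 drops to a single bond. C2 and C8 both end up as stereocentres, next to each other.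

At the saddle point the reacting atoms form a ring of six atoms, in a chair shape. This saddle point and the minima on both sides of it were optimised at B3LYP-D3(BJ)/def2-SVP in the gas phase. Every other level named below is a single point on those structures.

For someone planning to use such a number, two questions are open. How high is the barrier? And how far does the answer depend on the level chosen to evaluate it? One convention comes before any energy: unless something else is named, an energy here is an electronic energy at B3LYP-D3(BJ)/def2-SVP in the gas phase, and a barrier is counted from the reactant at its lowest located minimum.

The shifts come ahead of the barriers themselves. Take one of the two levels that share a functional: set against B3LYP-D3(BJ)/def2-SVP, M06-2X/6-31G(d)//B3LYP-D3(BJ)/def2-SVP raises the barrier, counted from the reactant at its lowest located minimum, by 7.3 kcal/mol, both in electronic energy in the gas phase. With its other basis set, set against B3LYP-D3(BJ)/def2-SVP, M06-2X/6-311+G(d,p)//B3LYP-D3(BJ)/def2-SVP raises the barrier, counted from the reactant at its lowest located minimum, by 6.5 kcal/mol, both in electronic energy in the gas phase. For the remaining level, set against B3LYP-D3(BJ)/def2-SVP, ωB97X-D/def2-TZVP//B3LYP-D3(BJ)/def2-SVP raises the barrier, counted from the reactant at its lowest located minimum, by 6.8 kcal/mol, both in electronic energy in the gas phase.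

Now the heights. At the geometry's own level the calculation finds a 23.7 kcal/mol barrier in electronic energy above the reactant at its lowest located minimum at B3LYP-D3(BJ)/def2-SVP in the gas phase. The single points then give a 31.0 kcal/mol barrier in electronic energy above the reactant at its lowest located minimum at M06-2X/6-31G(d)//B3LYP-D3(BJ)/def2-SVP in the gas phase. Next stands a 30.1 kcal/mol barrier in electronic energy above the reactant at its lowest located minimum at M06-2X/6-311+G(d,p)//B3LYP-D3(BJ)/def2-SVP in the gas phase. The list of barriers closes with a 30.5 kcal/mol barrier in electronic energy above the reactant at its lowest located minimum at ωB97X-D/def2-TZVP//B3LYP-D3(BJ)/def2-SVP in the gas phase.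

What does the step return once the aldehyde is made? The optimised structures yield a reaction energy of -10.1 kcal/mol in electronic energy between the separate, relaxed molecules of the two sides at B3LYP-D3(BJ)/def2-SVP in the gas phase. The single points come to a reaction energy of -11.3 kcal/mol in electronic energy between the separate, relaxed molecules of the two sides at M06-2X/6-31G(d)//B3LYP-D3(BJ)/def2-SVP in the gas phase. After that comes a reaction energy of -12.0 kcal/mol in electronic energy between the separate, relaxed molecules of the two sides at M06-2X/6-311+G(d,p)//B3LYP-D3(BJ)/def2-SVP in the gas phase. For the remaining level the result is a reaction energy of -12.4 kcal/mol in electronic energy between the separate, relaxed molecules of the two sides at ωB97X-D/def2-TZVP//B3LYP-D3(BJ)/def2-SVP in the gas phase.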